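The groups at the reacting atoms can be read straight off the drawing: `C1CC1[C:2]#[N+:7][O-:6].O=C/[CH:1]=[CH:8]/Cl>>O=C[C@H:1]1[O:6][N:7]=[C:2](C2CC2)[C@@H:8]1Cl`. The step drawn here, read from left to right, is a 1,3-dipolar cycloaddition of a nitrile oxide to an alkene.

The nitrile oxide `[O-:6][N+:7]#[C:2]C1CC1` carries a cyclopropyl group on its carbon, C2. That carbon is triple-bonded to N7, which bears a formal positive charge, and N7 holds O6, which bears a formal negative charge. The alkene `O=C/[CH:1]=[CH:8]/Cl` has two different ends: C1 carries a formyl group and a hydrogen, C8 carries a chlorine and a hydrogen, and the formyl group and the chlorine stand trans across the double bond C8-C1. Two bonds form: C2-C8 joins the nitrile oxide carbon to the chlorine-bearing carbon, and O6-C1 joins the oxygen to the formyl-bearing carbon. C8-C1 drops to a single bond, and C2-N7 is a double bond in the product `O=C[C@H:1]1[O:6][N:7]=[C:2](C2CC2)[C@@H:8]1Cl`. That product contains a five-membered ring of O6, N7, C2, C8 and C1, and the formal charges are gone. C1 and C8 are stereocentres in it.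

A solvent model enters by single points alone, on the geometries optimised in the gas phase; every barrier is taken from the separated molecules; all barriers rest on electronic energies from B3LYP-D3(BJ)/def2-SVP. The barrier of this step is 5.3 kcal/mol in the gas phase, 7.1 kcal/mol in a conductor-like polarizable continuum model of toluene, and the shift is +1.8 kcal/mol. With 1,540 steps of this class counted, the same change of medium shifts the barrier by +0.9 kcal/mol in the median, and by +0.5 kcal/mol to +1.5 kcal/mol in eight of ten; this step belongs to those counted and lies above that span. As for a further step of this class, the estimate of the barrier in the conductor-like model of toluene is the value in the gas phase plus 0.9 kcal/mol, plus or minus 0.6 kcal/mol, the farthest that the span runs from its median; the margin speaks of the shift alone and leaves open whether the continuum model is right; with 0.6 kcal/mol of margin on 0.9 kcal/mol, eight cases of ten share the sign of the shift, while its size runs from +0.5 kcal/mol to +1.5 kcal/mol. Worked through for this step, 5.3 kcal/mol plus 0.9 kcal/mol equals 6.2 kcal/mol; the barrier computed in the conductor-like model of toluene is 7.1 kcal/mol; the two lie 0.9 kcal/mol apart, outside the margin; the barrier in the gas phase, left as it is, lies 1.8 kcal/mol from the value computed in the conductor-like model of toluene.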